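In `CCOC(=O)[N-:7]/[N+:3](C)=[N:1]/C.CC(=O)[C:6]#[CH:2]>>CCOC(=O)[N:7]1[N:3](C)[N:1](C)[C:6](C(C)=O)=[CH:2]1`, the bonds to be made are N1-C6 and N7-C2, and as drawn no bond has to be broken outright: N1-N3 drops to a single bond, and C6-C2 is a triple bond on the left and a double bond on the right. The step drawn here, read from left to right, is a 1,3-dipolar cycloaddition of an azimine to an alkyne. The azimine `CCOC(=O)[N-:7]/[N+:3](C)=[N:1]/C` is an open chain of three nitrogen atoms, running N7, N3, N1. N7 is one end of the chain: it carries a negative formal charge and an ethoxycarbonyl group, bonded through the carbonyl carbon. N3 is the central atom: it carries a positive formal charge and a methyl group, and it is joined to N7 by a single bond and to N1 by a double bond. N1 is the other end, with a methyl group and no formal charge. The two formal charges stand on neighbouring atoms, and the molecule is neutral overall. The alkyne `CC(=O)[C:6]#[CH:2]` is terminal: C2 bears a hydrogen atom, and C6 bears an acetyl group, attached through its carbonyl carbon. The two ends of the chain differ, and so do the two alkyne carbons. As drawn, N1, the end with the methyl group, meets C6, the carbon with the acetyl group, and N7, the end with the ethoxycarbonyl group, meets C2, the carbon with the hydrogen atom. New in the product `CCOC(=O)[N:7]1[N:3](C)[N:1](C)[C:6](C(C)=O)=[CH:2]1` is a five-membered ring of N7, N3, N1, C6 and C2, in which the formal charges are gone and C6-C2 is the one double bond.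

Both barriers are electronic energies in the gas phase, counted from the complex of the two partners, on geometries from B3LYP-D3(BJ)/def2-SVP. From the separated molecules this step's barrier at B3LYP-D3(BJ)/def2-SVP reads -2.7 kcal/mol: the minus sign means that the saddle point lies below them; they first bind to a complex 13.4 kcal/mol below them, and from that complex the barriers here are counted. The depth of the complex is no sharp number here: in a double-zeta basis close partners borrow each other's basis functions, and that lowers both the complex and the transition state by a few kcal/mol against the separated molecules. This step's barrier is 10.7 kcal/mol at B3LYP-D3(BJ)/def2-SVP and 14.3 kcal/mol at ωB97M-V/def2-TZVP: it moves by +3.6 kcal/mol. The 304 steps of its class computed alike show +3.1 kcal/mol in the median for that change, eight of ten between +1.9 kcal/mol and +4.6 kcal/mol: this step lies inside that span. For a next step of this class computed alike: add the class's median to the barrier at B3LYP-D3(BJ)/def2-SVP and allow for 1.5 kcal/mol: in eight of ten or more of these steps the sum lay that near the barrier at ωB97M-V/def2-TZVP. For this step the sum is 13.8 kcal/mol and the barrier at ωB97M-V/def2-TZVP 14.3 kcal/mol: 0.5 kcal/mol apart, within the allowance; with nothing added the two barriers lie 3.6 kcal/mol apart; this step is one of the 304 steps counted.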